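I read the bonds to make and break off the step as drawn: `C[C:9]#[N+:7][CH-:4][C:3](OC(F)(F)F)=[CH2:2]>>C[C:9]1=[N:7][CH:4]=[C:3](OC(F)(F)F)[CH2:2]1`. C9-C2 forms. Nothing breaks. That is my one new bond, and I hold on to it. Now I write out the left side atom by atom. C9 carries the methyl group and has a triple bond to N7. N7 bears the formal plus charge. N7 is bonded to C4, which bears the formal minus charge and one hydrogen. C4 is bonded to C3. C3 carries the trifluoromethoxy group and has a double bond to C2, the methylene end. So the chain runs C9, N7, C4, C3, C2, and its two ends are C9 and C2. On the left, C2 is bonded to C3 alone among the heavy atoms. On the right it is bonded to C3 and C9. The product as drawn holds a five-membered ring. Its members are C9, N7, C4, C3 and C2. Both formal charges are gone on the right.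

The rest of the drawing changes too. C9-N7 is triple on the left and double on the right. C3-C2 drops to a single bond. C4-C3 rises to a double bond. The methyl group stays on C9, and the trifluoromethoxy group stays on C3.

The step drawn here, read from left to right, is a 1,5-electrocyclisation of a C-vinyl nitrile ylide.

I fix my terms now. For the energies, energies are given in electronic energy at B3LYP-D3(BJ)/def2-SVP in the gas phase, unless something else is named, and a barrier is counted from the minimum at the reactant end of the path. For the bonds, bond orders are Wiberg bond orders in the IAO basis. Along the path the bonds change in one stage.

I walk the path from the reactant end, and I watch the gap between C9 and C2. At 4% of the stretch of the path in which the bonds change the electronic energy at B3LYP-D3(BJ)/def2-SVP in the gas phase is 10.2 kcal/mol above the minimum at the reactant end of the path, with C9-C2 at 2.72 Å (bond order 0.15).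

Where does the transition state lie? The transition state comes at 29% of the stretch of the path in which the bonds change.

What do C9 and C2 show there? At 29% of the stretch of the path in which the bonds change the electronic energy at B3LYP-D3(BJ)/def2-SVP in the gas phase is 13.2 kcal/mol above the minimum at the reactant end of the path, with C9-C2 at 2.43 Å (bond order 0.31).

How far has the bond change come at this saddle point? Judged by how far the bond change has come at the transition state, 24% (under 40% early, over 60% late), the transition state is early; the per cent of the stretch says where it lies on the way, which is another measure.

How high is the barrier? The climb comes out as a 13.2 kcal/mol barrier in electronic energy above the minimum at the reactant end of the path at B3LYP-D3(BJ)/def2-SVP in the gas phase. Beside it stands a 10.7 kcal/mol barrier in electronic energy above the minimum at the reactant end of the path at ωB97M-V/def2-TZVP//B3LYP-D3(BJ)/def2-SVP in the gas phase.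

I go on past the saddle point, still with my new bond. Where does C9-C2 reach the middle of its change? C9-C2 reaches half of its change at 50% of the stretch of the path in which the bonds change.

I take one more look at C9 and C2, on the far side of the reactant's energy. At 77% of the stretch of the path in which the bonds change the electronic energy at B3LYP-D3(BJ)/def2-SVP in the gas phase is 9.2 kcal/mol below the minimum at the reactant end of the path, with C9-C2 at 1.89 Å (bond order 0.83). The point at 77% of that stretch is not the path's end: its energy stands 30.5 kcal/mol above the minimum at the product end of the path. The step as drawn carries a reaction energy of -39.7 kcal/mol in electronic energy between the minima at the two ends of the path at B3LYP-D3(BJ)/def2-SVP in the gas phase. This step's reaction energy is better taken from ωB97M-V/def2-TZVP, which on the same geometries gives -48.6 kcal/mol.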